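`C=CC[N+:1](=[CH2:9])[O-:8].COC(=O)O[CH:3]=[CH2:4]`

The bonds change inside a ring of five atoms: N1, C9, C3, C4 and O8. Three of them come from `C=CC[N+:1](=[CH2:9])[O-:8]`, where N1 carries the formal positive charge, an allyl group and a double bond to the methylene carbon C9, while O8 carries the formal negative charge. The other two come from `[CH2:4]=[CH:3]OC(=O)OC`, a vinyl group whose carbon C3 bears the oxygen of a methyl carbonate and whose carbon C4 is a plain methylene end.

What has to happen is read from the product `C=CC[N:1]1[CH2:9][C@@H:3](OC(=O)OC)[CH2:4][O:8]1`. C9-C3 forms and O8-C4 forms, which closes a saturated ring holding nitrogen and oxygen side by side. C9-N1 drops to a single bond, and C3-C4 drops to a single bond. The carbonate ends up on the ring carbon C3, next to C9 and away from the ring oxygen. With all labels in place the reaction is `C=CC[N+:1](=[CH2:9])[O-:8].COC(=O)O[CH:3]=[CH2:4]>>C=CC[N:1]1[CH2:9][C@@H:3](OC(=O)OC)[CH2:4][O:8]1`, and the arrangement at the saddle point is endo.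

Three questions are open. Do the bond changes come in one sweep or in separate portions? Where on the path does the top of the energy profile stand? How high is it?

Two conventions are needed for what comes next. Throughout, by bond order is meant the Wiberg bond order in the IAO basis. Likewise, energies are given in electronic energy at B3LYP-D3(BJ)/def2-SVP in the gas phase, unless something else is named, and a barrier is counted from the complex of the two partners.

On the question of the sweep, the calculation finds that along the path the bonds change in one stage.

Now the position of the summit. On the scale that measures the bond changes, the transition state lies at 47% of the stretch of the path in which the bonds change. As a verdict on that position, judged by how far the bond changes have come, the transition state is early.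

What do the two ends of the ring look like close to the summit? The things to watch are the gap between the methylene carbon of the nitrogen partner and the carbonate-bearing carbon, and the gap between the charged oxygen and the vinyl terminus. In the computed path, at 51% of the stretch of the path in which the bonds change the electronic energy at B3LYP-D3(BJ)/def2-SVP in the gas phase is 13.1 kcal/mol above the complex of the two partners, with C9-C3 at 2.07 Å (bond order 0.48), O8-C4 at 2.08 Å (0.42).

How far along is each new bond when its own change reaches the midpoint? For the carbon-carbon contact, C9-C3 is half changed at 52% of the stretch of the path in which the bonds change. For the oxygen-carbon contact, O8-C4 is half changed at 56% of that stretch.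

Now the height. From the geometry's own method the step has a barrier of 13.3 kcal/mol in electronic energy above the complex of the two partners at B3LYP-D3(BJ)/def2-SVP in the gas phase. A single-point energy on the same geometries leads to a barrier of 16.4 kcal/mol in electronic energy above the complex of the two partners at ωB97M-V/def2-TZVP//B3LYP-D3(BJ)/def2-SVP in the gas phase.

What remains is the product end of the path. There the ring is to be inspected once again at the same two contacts, with an eye on how their lengths stand against ordinary single bonds and on where the energy sits relative to the starting complex. Close to the end of the stretch, at 95% of the stretch of the path in which the bonds change the electronic energy at B3LYP-D3(BJ)/def2-SVP in the gas phase is 16.0 kcal/mol below the complex of the two partners, with C9-C3 at 1.60 Å (bond order 0.93), O8-C4 at 1.64 Å (0.85).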